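The first look falls on the structures: `C[C:3](=O)[CH2:9][CH2:8][O:6]O>>[CH2:8]=[CH2:9].C[C:3](=O)[O:6]O`. The forecaster thought of a four-center fragmentation in a single concerted act. As drawn, C3 is a carbonyl carbon that bears a methyl group and is joined to C9. C9 is joined to C8, and C8 carries O6, which bears the hydroxyl group. Across the step C3-O6 forms, C9-C3 breaks, C8-O6 breaks, and C8-C9 rises to a double bond. The atoms C3, C9, C8 and O6 make up the ring of four atoms in which these changes run.

The forecaster pictured O6 swinging onto C3 while letting go of C8. The forecaster reasoned that a four-membered cyclic array trading two sigma bonds for a sigma bond and a pi bond would be strongly disfavored orbitally. Some help was expected from the carbonyl group. The forecaster thought that it would make C3 electrophilic and let the carbonyl oxygen absorb charge. The forecaster judged the peroxide oxygen to be a moderately good leaving group from C8. The oxygen-oxygen bond was expected to withdraw electron density from it and to lower the cost of breaking C8-O6 below that of an ordinary ether. The forecaster reasoned that these aids would weigh less than the need to build a pi bond between two carbons of a saturated chain. It concluded that the step would stay costly with no six-atom ring to ease the path. The forecaster reasoned that the overall exchange of bonds should be close to thermoneutral, or slightly endothermic at most. It concluded that the transition state should therefore lie near the middle of the path. Both C3-O6 and C9-C3 were expected to stand partway between bonded and separated.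

For the energies that now enter, barriers are counted from the minimum at the reactant end of the path; unless something else is named they are given in electronic energy, in the gas phase, at ωB97M-V/def2-TZVP//B3LYP-D3(BJ)/def2-SVP. In the calculation the fragmentation faces a 62.5 kcal/mol barrier in electronic energy above the minimum at the reactant end of the path at ωB97M-V/def2-TZVP//B3LYP-D3(BJ)/def2-SVP in the gas phase. The blind forecast of 56.0 kcal/mol for the barrier in electronic energy above the minimum at the reactant end of the path at ωB97M-V/def2-TZVP//B3LYP-D3(BJ)/def2-SVP in the gas phase lies 6.5 kcal/mol under the calculated value. Next comes a reaction energy of 6.3 kcal/mol in electronic energy between the minima at the two ends of the path at ωB97M-V/def2-TZVP//B3LYP-D3(BJ)/def2-SVP in the gas phase.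

Now the geometry. The new bond appears as C3-O6 measuring 1.35 Å at the product end of the path, against C3-O6 measuring 1.65 Å at the transition state. The forecast of 1.90 Å for C3-O6 is 0.25 Å longer than the calculated value. The bond that C3 gives up begins as C9-C3 measuring 1.52 Å at the reactant end of the path and reaches C9-C3 measuring 1.95 Å at the transition state. The forecast of 2.02 Å for C9-C3 is 0.07 Å longer than the calculated value and counts as a hit. The third bond in question goes from C8-O6 measuring 1.41 Å at the reactant end of the path to C8-O6 measuring 1.98 Å at the transition state.

Bond orders come next: the charges are IAO charges and the bond orders are of Wiberg's kind, in the IAO basis, at B3LYP-D3(BJ)/def2-SVP. The optimised structure carries a bond order of 0.61 for C3-O6 at the transition state, a bond order of 0.47 for C9-C3 and a bond order of 0.33 for C8-O6. The fourth bond of the ring carries a bond order of 1.37 for C8-C9. C3-O6 stands at 56% of its change in bond order, and C9-C3 stands at 53% of its change in bond order. C8-O6 stands at 66% of its change in bond order. The three forming and breaking bonds have made 58% of their change in bond order on average, with a synchronicity of 0.93 at the transition state. Along the path the bonds change in one stage. The blind forecast that the transition state would be central holds: this is a central transition state.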